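Let us put the step on the board, so that we all look at the same thing: `C[B:4](Cc1ccccc1)[CH2:8][C:3]#[N:1]>>C[B:4](Cc1ccccc1)[N:1]=[C:3]=[CH2:8]`.

The forecaster pictured boron bridging C8 and N1 in a single transition state. It thought the C8-C3 and C3-N1 bonds would change their orders in that same motion.

As drawn, from left to right, this step is a 1,3 shift of boron from carbon to nitrogen in alpha-boryl nitriles.

Let us read the drawing slowly, as the forecaster did. On the left, B4 carries a methyl group, a benzyl group and the methylene carbon C8. C8 is joined to C3, and C3 carries a triple bond to N1. On the right, B4 sits on N1, and the chain from N1 through C3 to C8 is drawn with two double bonds. So B4-C8 breaks and B4-N1 forms, while C8-C3 rises to a double bond.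

What should such a step cost? The forecaster judged that the methyl and benzyl groups would leave boron three-coordinate and electron-poor. It reasoned that the empty p orbital on B4 would accept the nitrogen lone pair. The forecaster argued that the linear nitrile would have to bend at C3 for nitrogen to reach boron. It judged that bending to be the main cost of the step. The forecaster thought a strong boron-nitrogen bond would work against that cost. It concluded that the barrier would come from the balance of those two items.

And the geometry of the pass? The forecaster expected B4-C8 to be stretched well beyond a normal single bond. It expected B4-N1 to be only a little longer than the stretched B4-C8. It reasoned that both partial bonds would share one electron pair in the ring. The forecaster assumed that the breaking and forming bonds would be comparably developed, and it expected a transition state near the middle of the path.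

Now we leave the forecast and turn to the calculation. Unless the sentence names something else, read every energy as electronic energy at M06-2X/def2-TZVP on geometries from B3LYP-D3(BJ)/def2-SVP in the gas phase and every barrier as measured from the minimum at the reactant end of the path.

The saddle point we are after carries a single imaginary frequency of 270i cm-1. The path runs in one stage.

How high is the pass? The calculation arrives at a 24.4 kcal/mol barrier above the minimum at the reactant end of the path, in electronic energy at M06-2X/def2-TZVP//B3LYP-D3(BJ)/def2-SVP in the gas phase. The blind forecast of 24.0 kcal/mol for the barrier in electronic energy above the minimum at the reactant end of the path at M06-2X/def2-TZVP//B3LYP-D3(BJ)/def2-SVP in the gas phase turned out 0.4 kcal/mol too low, which counts as a hit.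

Across the whole step we then write down a -1.9 kcal/mol reaction energy between the minima at the two ends of the path, in electronic energy at M06-2X/def2-TZVP//B3LYP-D3(BJ)/def2-SVP in the gas phase.

Back to the geometry, and we begin with the bond that breaks, with B4-C8 measuring 1.60 Å at the reactant end of the path. We follow it along the path and find B4-C8 measuring 2.11 Å at the transition state. The forecast of 2.05 Å for B4-C8 turned out 0.06 Å too short, which counts as a hit.

Now the bond that forms. Its final value goes on the board at once, with B4-N1 measuring 1.40 Å at the product end of the path. The optimised saddle point has B4-N1 measuring 1.68 Å at the transition state. The forecast of 1.95 Å for B4-N1 turned out 0.27 Å too long. The guess that B4-N1 would be a little longer than the stretched B4-C8 does not hold: B4-N1 is the shorter of the two at the transition state.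

Lengths are one measure, and we want a second one for how far each bond has come. For this, by bond order is meant the Wiberg bond order in the IAO basis, by charge the IAO charge, at B3LYP-D3(BJ)/def2-SVP.

The two bonds to boron show a B4-N1 bond order of 0.62 at the transition state and a B4-C8 bond order of 0.41. Along the chain we write a C8-C3 bond order of 1.41 and a C3-N1 bond order of 2.17.

Set against the two ends of the path, B4-N1 stands at 48% of its change in bond order. Likewise, B4-C8 stands at 64% of its change in bond order. On average the two forming and breaking bonds stand at 56% of their change in bond order, and the calculation adds a synchronicity of 0.85 at the transition state.

What moves in the motion across the pass? Of the stretching of the two forming and breaking bonds in the imaginary mode, B4-C8 makes up 80%. Of the stretching of the two forming and breaking bonds in the imaginary mode, B4-N1 makes up 20%.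

As for the place of the saddle point on the path, the blind forecast that the transition state would be central holds: the transition state is central.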